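`CC(C)O[C:9](=[O:6])[CH:3]=[C:8]=[O:10].C[C:5]#[CH:2]`

Two bonds have to be made, O6-C2 and C8-C5, and both join atoms of separate molecules in the reaction `CC(C)O[C:9](=[O:6])[CH:3]=[C:8]=[O:10].C[C:5]#[CH:2]>>CC(C)O[c:9]1[o:6][cH:2][c:5](C)[c:8](=[O:10])[cH:3]1`. As drawn, from left to right, this step is a [4+2] cycloaddition of an alpha-oxoketene with an alkyne to a 4H-pyran-4-one. The left side holds two molecules. One is an isopropyl ester: its carbonyl carbon C9 carries O6 as the carbonyl oxygen, and the next carbon along the chain, C3, has one hydrogen and is doubly bonded to the ketene carbon C8, which in turn is doubly bonded to O10. The other molecule is propyne, with C2 and C5 as the two ends of its triple bond. Of these ends, C2 carries a hydrogen and is the one bonded to O6 on the right, while C5 carries the methyl group and is the one bonded to C8. The right side holds one molecule, a six-membered ring with one oxygen among its members. That ring oxygen is O6, and O10 is the carbonyl oxygen on C8. O6-C9 drops to a single bond, and so does C3-C8, while C9-C3 rises to a double bond. C2-C5 stands as a double bond on this side, in place of the triple bond. None of the drawn connections of the left side is severed, and the atoms of both starting molecules all end in the one product. The two reaction energies told here are taken between the separate, relaxed molecules of the two sides, as the product side's energy less the reactant side's; geometries, harmonic frequencies and energies are all computed at B3LYP-D3(BJ)/def2-SVP in the gas phase; in this class two molecules become one. For this step the calculation gives a reaction energy of -48.1 kcal/mol in electronic energy and of -42.6 kcal/mol with zero-point energy: its correction is +5.5 kcal/mol. The correction is a change in zero-point energy, the energy that every vibration keeps even at absolute zero: two molecules end as one, so free motion has turned into further vibrations, and the product side holds more zero-point energy. Over all 22,029 computed steps in which two molecules become one, whatever their class, none larger than 28 non-hydrogen atoms, the median of the corrections is +4.5 kcal/mol and four in five fall between +3.4 kcal/mol and +5.6 kcal/mol; so a step of no known class is estimated by its electronic reaction energy plus 4.5 kcal/mol, with 1.1 kcal/mol as the margin. That margin comes from the classes counted, most of them cycloadditions, and holds less often outside them. In this one class 277 steps are counted: median correction +5.6 kcal/mol, four fifths of them between +5.1 kcal/mol and +6.2 kcal/mol; the step told here stands inside that range. On a further step of the class the estimate of the reaction energy with zero-point energy is its electronic reaction energy plus 5.6 kcal/mol, give or take 0.6 kcal/mol, as far as that range reaches from the median; the margins told here describe the correction's spread, not the reaction energy's accuracy. Here the rule by the count of molecules yields -43.6 kcal/mol and the calculation -42.6 kcal/mol: a gap of 1.0 kcal/mol, inside that rule's margin of 1.1 kcal/mol. The class's rule yields -48.1 kcal/mol plus 5.6 kcal/mol, that is -42.5 kcal/mol, and leaves 0.1 kcal/mol to the computed -42.6 kcal/mol: inside the class's margin of 0.6 kcal/mol; on this step the class's rule is the closer of the two.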